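`C[SiH:1](C)[C:4](c1ccncc1)=[O:7]>>C[SiH:1](C)[O:7][C:4]c1ccncc1`

`COc1ccc([C:4](=[O:7])[SiH:1](C)C)cc1>>COc1ccc([C:4][O:7][SiH:1](C)C)cc1`

Each of the two reactions drawn here, read from left to right, is a 1,2-shift of silicon from carbon to oxygen in an acylsilane.

The reacting end is identical in the 4-pyridyl member and the 4-methoxyphenyl member: a carbonyl carbon, C4, double-bonded to the oxygen O7 and singly bonded to the silicon Si1. That silicon carries two methyl groups and one hydrogen, and these stay on it throughout. In both reactions Si1-O7 forms and Si1-C4 breaks, so silicon passes from the carbon to the neighbouring oxygen, and C4-O7 drops to a single bond. The one thing changed is the aromatic ring on C4, an atom that gives up its bond to silicon. In the 4-pyridyl member this is a pyridine ring, joined to C4 through the carbon opposite the ring nitrogen. In the 4-methoxyphenyl member it is a benzene ring, joined to C4 through the carbon opposite the one bearing the methoxy group. Either ring has six members. The nitrogen and the methoxy group stand further off, across the ring from the reacting atoms. Each product is a siloxycarbene: C4 keeps two bonds, one to O7 and one to the ring, and O7 bridges C4 and Si1.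

The barriers are told in electronic energy, in the gas phase; no structure is optimised anew for either level: the geometries are those of B3LYP-D3(BJ)/def2-SVP; a gap is called only where it is larger than 1.0 kcal/mol; the zero of both barriers is the reactant at its lowest located minimum. At B3LYP-D3(BJ)/def2-SVP the calculation gives 37.3 kcal/mol for the 4-pyridyl member and 35.0 kcal/mol for the 4-methoxyphenyl member; between the two lies a gap of 2.3 kcal/mol, the 4-methoxyphenyl member being the lower. At B3LYP-D3(BJ)/def2-TZVP one finds a barrier of 33.8 kcal/mol for the 4-pyridyl member and of 31.2 kcal/mol for the 4-methoxyphenyl member: the 4-methoxyphenyl member has the lower one, by 2.6 kcal/mol. Going from B3LYP-D3(BJ)/def2-SVP to B3LYP-D3(BJ)/def2-TZVP, the barrier of the 4-pyridyl member moves by -3.5 kcal/mol, that of the 4-methoxyphenyl member by -3.8 kcal/mol; the gap, the 4-methoxyphenyl member's barrier less the 4-pyridyl member's, goes from -2.3 kcal/mol to -2.6 kcal/mol: a move of 0.3 kcal/mol. Across 98 counted pairs of 80 reactions in this class, 3.5 kcal/mol is the median size of a barrier's move and 0.2 kcal/mol that of a gap's; eight of ten gaps move by 0.5 kcal/mol or less; among the 60 pairs with a called gap at B3LYP-D3(BJ)/def2-SVP the order is the same at B3LYP-D3(BJ)/def2-TZVP for 57, the other way round for none and too close to call for 3; this pair is one of those counted. For a further pair of this class, the gap at B3LYP-D3(BJ)/def2-TZVP is estimated as the gap at B3LYP-D3(BJ)/def2-SVP, plus or minus 0.5 kcal/mol in eight cases of ten; the barriers themselves move at least twice as far: 3.5 kcal/mol in the median against 0.2 kcal/mol; how true either level is lies outside these numbers. With 0.3 kcal/mol, the move of this pair's gap lies within the 0.5 kcal/mol that eight of ten keep; and the order stands: the lower barrier is the 4-methoxyphenyl member's at B3LYP-D3(BJ)/def2-SVP and at B3LYP-D3(BJ)/def2-TZVP.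

How often such an estimate holds was counted on some computed cases of the class; for further cases it may hold less often.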